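`COC(=O)[C:7]1=[C:9](C(F)(F)F)[CH2:2][S:3](=O)(=O)[CH2:6]1>>COC(=O)[C:7]([C:9](C(F)(F)F)=[CH2:2])=[CH2:6].O=[S:3]=O`

`COc1ccccc1[C:7]1=[C:9](C(F)(F)F)[CH2:2][S:3](=O)(=O)[CH2:6]1>>COc1ccccc1[C:7]([C:9](C(F)(F)F)=[CH2:2])=[CH2:6].O=[S:3]=O`

The two reactions drawn here belong to one class: read from left to right, each is a cheletropic loss of sulfur dioxide from a 3-sulfolene to a diene.

One group is swapped between the two structures, and it stands on C7: the methoxycarbonyl member carries a methyl ester there, joined through its carbonyl carbon, and the 2-methoxyphenyl member carries a benzene ring with a methoxy group on the ring carbon next to the point of attachment. The rest of the two drawings is identical. Each reactant is a five-membered ring of four carbons and one sulfur, and the sulfur carries two oxygens. Going round the ring, the atoms run S3, C2, C9, C7, C6 and back to S3. C2 and C6 are methylene carbons, C9 and C7 share the ring double bond, and C9 bears a trifluoromethyl group.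

The bond changes are the same in both reactions. Two bonds break, C2-S3 and C6-S3, and none forms. C2-C9 rises to a double bond, C7-C6 rises to a double bond, and C9-C7 drops to a single bond. The changed group therefore sits on a carbon with no bond to sulfur, directly next to C6, one of the two carbons that separate from S3. The products are an open-chain diene with C2 and C6 as its methylene ends, still bearing the changed group on C7, and sulfur dioxide, which is S3 with its two oxygens.

The barriers are told in electronic energy, in the gas phase; both levels are asked on one set of geometries, optimised at B3LYP-D3(BJ)/def2-SVP; for either member a barrier is the height above the reactant at its lowest located minimum; which barrier is the lower is said only for gaps over 1.0 kcal/mol.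

For the methoxycarbonyl member the barrier at B3LYP-D3(BJ)/def2-SVP is 19.7 kcal/mol, for the 2-methoxyphenyl member it is 20.9 kcal/mol: the two lie 1.2 kcal/mol apart, and the methoxycarbonyl member has the lower barrier.

At B3LYP-D3(BJ)/def2-TZVP the barrier is 25.4 kcal/mol for the methoxycarbonyl member and 27.6 kcal/mol for the 2-methoxyphenyl member; the methoxycarbonyl member's is the lower by 2.2 kcal/mol.

Going from B3LYP-D3(BJ)/def2-SVP to B3LYP-D3(BJ)/def2-TZVP, the barrier of the methoxycarbonyl member moves by +5.7 kcal/mol, that of the 2-methoxyphenyl member by +6.7 kcal/mol: the gap (the 2-methoxyphenyl member's barrier less the methoxycarbonyl member's) goes from +1.2 kcal/mol to +2.2 kcal/mol and so moves by 1.0 kcal/mol.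

With 397 pairs of 293 reactions of this class counted, a single barrier moves by a median of 5.1 kcal/mol, the gap of a pair by a median of 0.5 kcal/mol, signs left aside; eight of ten gaps keep within 1.2 kcal/mol; 225 of the pairs have a gap that is called at B3LYP-D3(BJ)/def2-SVP: at B3LYP-D3(BJ)/def2-TZVP the order is kept in 183 of these, turned round in none and too close to call in 42; this pair is among those counted.

Turning to a further pair of the class, the gap at B3LYP-D3(BJ)/def2-TZVP is estimated as the gap at B3LYP-D3(BJ)/def2-SVP, plus or minus 1.2 kcal/mol in eight cases of ten; a barrier by itself moves by 5.1 kcal/mol in the median, at least twice as far as a gap (0.5 kcal/mol); what is counted is how the change of level carries through a pair, not the error of either level.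

This pair's own move of the gap, 1.0 kcal/mol, lies within the 1.2 kcal/mol of eight in ten; and the order stands: the lower barrier is the methoxycarbonyl member's at B3LYP-D3(BJ)/def2-SVP and at B3LYP-D3(BJ)/def2-TZVP.

How often such an estimate holds was counted on some computed cases of the class; for further cases it may hold less often.

On the same geometries the more reliable ωB97M-V/def2-TZVP gives barriers of 33.2 kcal/mol for the methoxycarbonyl member and 35.6 kcal/mol for the 2-methoxyphenyl member.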